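`C[CH:2](O)NC[C:8](=O)[OH:7]`

A: Four bonds change in this step. C2-C8 forms and O7-H2 forms; C2-H2 breaks and C8-O7 breaks. The reactant is `CC(O)NCC(=O)O`, drawn with labels as `C[CH:2](O)NC[C:8](=O)[OH:7]`.

B: Let me read the atoms. C2 carries a methyl group, a hydroxyl group, the nitrogen and H2. C8 is the carboxyl carbon, and O7 is its hydroxyl oxygen. Between the nitrogen and C8 there is one methylene carbon.

A: Yes. H2 passes to O7, and the hydroxyl group with its new hydrogen leaves as water, `O`. C2 then binds C8, so a ring closes through the nitrogen and the methylene carbon. The product `C[C:2]1(O)NC[C:8]1=O` is a ring of four atoms as drawn, with the keto group on C8 and the hydroxyl group still on C2.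

B: And the saddle point itself?

A: There the reacting atoms C2, H2, O7 and C8 form a ring of four atoms.

B: Then the open questions. How high is the barrier for such a step? What does the reaction energy come to? And how does each number depend on the level at which it is taken?

A: A convention to begin with: unless something else is named, an energy here is an electronic energy at B3LYP-D3(BJ)/def2-SVP in the gas phase, and a barrier is counted from the minimum at the reactant end of the path. The saddle point and the minima on both sides were optimised there, and every other level is a single point on those geometries.

B: Start with the geometry's own level.

A: The calculation finds a barrier of 89.0 kcal/mol in electronic energy above the minimum at the reactant end of the path at B3LYP-D3(BJ)/def2-SVP in the gas phase. Across the step there is a reaction energy in electronic energy between the minima at the two ends of the path at B3LYP-D3(BJ)/def2-SVP in the gas phase that comes to 38.2 kcal/mol.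

B: What remains when the dispersion term is taken out?

A: Then the step has a barrier of 90.1 kcal/mol in electronic energy above the minimum at the reactant end of the path at B3LYP/def2-SVP//B3LYP-D3(BJ)/def2-SVP in the gas phase. As for the term itself, at B3LYP-D3(BJ)/def2-SVP, in electronic energy, the D3(BJ) dispersion term lowers the barrier, counted from the minimum at the reactant end of the path, by 1.1 kcal/mol. The two ends are joined by a reaction energy in electronic energy between the minima at the two ends of the path at B3LYP/def2-SVP//B3LYP-D3(BJ)/def2-SVP in the gas phase that comes to 38.2 kcal/mol.

B: Now the next level by name.

A: The single points yield a barrier of 92.0 kcal/mol in electronic energy above the minimum at the reactant end of the path at M06-2X/def2-TZVP//B3LYP-D3(BJ)/def2-SVP in the gas phase. Against the starting level, in electronic energy in the gas phase, the change from B3LYP-D3(BJ)/def2-SVP to M06-2X/def2-TZVP//B3LYP-D3(BJ)/def2-SVP raises the barrier, counted from the minimum at the reactant end of the path, by 3.0 kcal/mol. With it comes a reaction energy in electronic energy between the minima at the two ends of the path at M06-2X/def2-TZVP//B3LYP-D3(BJ)/def2-SVP in the gas phase that comes to 36.1 kcal/mol.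

B: And the remaining one?

A: For the water loss it returns a reaction energy in electronic energy between the minima at the two ends of the path at ωB97M-V/def2-TZVP//B3LYP-D3(BJ)/def2-SVP in the gas phase that comes to 33.6 kcal/mol. The climb to the saddle point appears as a barrier of 90.0 kcal/mol in electronic energy above the minimum at the reactant end of the path at ωB97M-V/def2-TZVP//B3LYP-D3(BJ)/def2-SVP in the gas phase.

B: How does that stand against the geometry's own level?

A: Here, in electronic energy in the gas phase, the change from B3LYP-D3(BJ)/def2-SVP to ωB97M-V/def2-TZVP//B3LYP-D3(BJ)/def2-SVP moves the barrier, counted from the minimum at the reactant end of the path, by 0.9 kcal/mol, which counts as about the same.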